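The question is how far the barrier for the loss of `O=[C:9]=[O:3]` from `O=[C:9]1[CH2:5][C:2](c2cccc(F)c2)=[CH:6][CH2:1][O:3]1` differs from one level of theory to another at the saddle point of this step.

Two bonds have to break, C5-C9 and C1-O3, and both belong to the six-membered ring of C9, C5, C2, C6, C1 and O3. No new bond joins atoms that were apart. The ring opens at these two places and gives up C9, with O3 and the carbonyl oxygen, as `O=[C:9]=[O:3]`. C5-C2 rises to a double bond, C6-C1 rises to a double bond, and O3-C9 rises to a double bond. C2-C6 drops to a single bond. What remains is `[CH2:1]=[CH:6][C:2](=[CH2:5])c1cccc(F)c1`, with the fluorinated benzene ring on C2.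

The saddle point and the minima on both sides were optimised at B3LYP-D3(BJ)/def2-SVP in the gas phase, and every other level here is a single point on those structures. Unless something else is named, an energy here is an electronic energy at B3LYP-D3(BJ)/def2-SVP in the gas phase, and a barrier is counted from the reactant at its lowest located minimum. Three questions are open. What does going from the level of the optimisation to each other level do to the barrier? How high is the barrier at each level? And what reaction energy stands beside it?

The shifts come before the barriers. Set against B3LYP-D3(BJ)/def2-SVP, PBE0-D3(BJ)/def2-SVP//B3LYP-D3(BJ)/def2-SVP raises the barrier, counted from the reactant at its lowest located minimum, by 5.4 kcal/mol, both in electronic energy in the gas phase. Next in line, set against B3LYP-D3(BJ)/def2-SVP, ωB97X-D/def2-SVP//B3LYP-D3(BJ)/def2-SVP raises the barrier, counted from the reactant at its lowest located minimum, by 7.8 kcal/mol, both in electronic energy in the gas phase. With the third level of the series, set against B3LYP-D3(BJ)/def2-SVP, ωB97X-D/6-311+G(d,p)//B3LYP-D3(BJ)/def2-SVP raises the barrier, counted from the reactant at its lowest located minimum, by 3.3 kcal/mol, both in electronic energy in the gas phase. For the remaining level, set against B3LYP-D3(BJ)/def2-SVP, M06-2X/def2-TZVP//B3LYP-D3(BJ)/def2-SVP raises the barrier, counted from the reactant at its lowest located minimum, by 7.3 kcal/mol, both in electronic energy in the gas phase.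

Now the barriers themselves, in the same order. The calculation starts from a barrier in electronic energy above the reactant at its lowest located minimum at B3LYP-D3(BJ)/def2-SVP in the gas phase that comes to 37.1 kcal/mol. Next stands a barrier in electronic energy above the reactant at its lowest located minimum at PBE0-D3(BJ)/def2-SVP//B3LYP-D3(BJ)/def2-SVP in the gas phase that comes to 42.5 kcal/mol. After it comes a barrier in electronic energy above the reactant at its lowest located minimum at ωB97X-D/def2-SVP//B3LYP-D3(BJ)/def2-SVP in the gas phase that comes to 44.9 kcal/mol. Then comes a barrier in electronic energy above the reactant at its lowest located minimum at ωB97X-D/6-311+G(d,p)//B3LYP-D3(BJ)/def2-SVP in the gas phase that comes to 40.4 kcal/mol. The series closes with a barrier in electronic energy above the reactant at its lowest located minimum at M06-2X/def2-TZVP//B3LYP-D3(BJ)/def2-SVP in the gas phase that comes to 44.3 kcal/mol.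

The third question concerns the two ends of the step, and the order of levels stays the same. For the reaction as a whole, the computed starting entry is a reaction energy in electronic energy between the separate, relaxed molecules of the two sides at B3LYP-D3(BJ)/def2-SVP in the gas phase that comes to 4.1 kcal/mol. Beside it stands a reaction energy in electronic energy between the separate, relaxed molecules of the two sides at PBE0-D3(BJ)/def2-SVP//B3LYP-D3(BJ)/def2-SVP in the gas phase that comes to 11.2 kcal/mol. The next entry is a reaction energy in electronic energy between the separate, relaxed molecules of the two sides at ωB97X-D/def2-SVP//B3LYP-D3(BJ)/def2-SVP in the gas phase that comes to 7.4 kcal/mol. Then comes a reaction energy in electronic energy between the separate, relaxed molecules of the two sides at ωB97X-D/6-311+G(d,p)//B3LYP-D3(BJ)/def2-SVP in the gas phase that comes to 1.4 kcal/mol. The series ends with a reaction energy in electronic energy between the separate, relaxed molecules of the two sides at M06-2X/def2-TZVP//B3LYP-D3(BJ)/def2-SVP in the gas phase that comes to 2.9 kcal/mol.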